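Reacting atoms and their neighbours, read straight off the drawing: `C/[N+:6]([O-:5])=[CH:9]/c1ccccc1Cl.C[C:7]1=[CH:4]C1>>C[N:6]1[O:5][C@@:7]2(C)C[C@H:4]2[C@@H:9]1c1ccccc1Cl`. On the dipole side, C9 carries one hydrogen and an ortho-chlorophenyl ring and is double-bonded to N6. N6 carries a methyl group and O5, and O5 bears the negative charge. On the alkene side, C7 carries a methyl group and C4 carries one hydrogen, with the double bond between them. That alkene partner is a ring of three atoms, closed by a methylene corner. Two bonds form, C9-C4 and O5-C7. C9-N6 drops to a single bond, and so does C4-C7.

As drawn, from left to right, this step is a 1,3-dipolar cycloaddition of a nitrone to an alkene. The ring that holds the reacting double bond sits under the dipole's middle atom, and the group on that ring's reacting carbon points away from that atom.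

From the structures one would expect the small ring to decide the energetics. The forecaster reasoned that a double bond in so small a ring would be bent and would store a lot of energy. It reasoned that turning that ring into a saturated one would hand much of the stored energy back. It thought the step should therefore release far more than an ordinary alkene would, minus a penalty for fusing the new five-membered ring to the three-membered one. The forecaster argued that the same bending would also ease the climb, with the ring carbons already leaning toward the geometry of the transition state. It expected the aryl and methyl groups to add slightly to that barrier.

Now the actual climb. What follows is electronic energy at ωB97M-V/def2-TZVP on geometries from B3LYP-D3(BJ)/def2-SVP in the gas phase, with each barrier counted from the separated molecules, wherever nothing else is named. The calculation puts the saddle point at an 8.5 kcal/mol barrier at ωB97M-V/def2-TZVP//B3LYP-D3(BJ)/def2-SVP in the gas phase, in electronic energy, above the separated molecules. On the height of this climb, the blind forecast of 10.0 kcal/mol for the barrier in electronic energy above the separated molecules at ωB97M-V/def2-TZVP//B3LYP-D3(BJ)/def2-SVP in the gas phase proved 1.5 kcal/mol too high, which counts as a hit.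

Next I go through the kinds of energy, one at a time. Zero-point energy brings a 9.4 kcal/mol barrier at ωB97M-V/def2-TZVP//B3LYP-D3(BJ)/def2-SVP in the gas phase, in electronic energy with zero-point energy, above the separated molecules. Enthalpy brings an 8.8 kcal/mol barrier at ωB97M-V/def2-TZVP//B3LYP-D3(BJ)/def2-SVP in the gas phase, in enthalpy, above the separated molecules. The free energy comes to a 22.6 kcal/mol barrier at ωB97M-V/def2-TZVP//B3LYP-D3(BJ)/def2-SVP in the gas phase, in free energy (harmonic, 1 atm), above the separated molecules. Treating the low modes separately gives a 23.1 kcal/mol barrier at ωB97M-V/def2-TZVP//B3LYP-D3(BJ)/def2-SVP in the gas phase, in free energy (low modes after Grimme, 1 atm), above the separated molecules. The standard state is the reference concentration at which each species is counted in a free energy, and for dissolved species that means a fixed molarity rather than a fixed pressure. On that footing the harmonic free energy stands at a 20.7 kcal/mol barrier at ωB97M-V/def2-TZVP//B3LYP-D3(BJ)/def2-SVP in the gas phase, in free energy (harmonic, 1 M), above the separated molecules. The low-mode free energy stands at a 21.2 kcal/mol barrier at ωB97M-V/def2-TZVP//B3LYP-D3(BJ)/def2-SVP in the gas phase, in free energy (low modes after Grimme, 1 M), above the separated molecules.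

Everything so far counts from the separated molecules. At the reactant end of the path the two partners sit in a complex, a minimum of its own, and that gives a second zero. Read from that complex, the electronic climb is a 15.1 kcal/mol barrier at ωB97M-V/def2-TZVP//B3LYP-D3(BJ)/def2-SVP in the gas phase, in electronic energy, above the complex of the two partners. The free energy from the same complex shows a 17.3 kcal/mol barrier at ωB97M-V/def2-TZVP//B3LYP-D3(BJ)/def2-SVP in the gas phase, in free energy (harmonic, 1 atm), above the complex of the two partners. Its low-mode counterpart shows a 16.4 kcal/mol barrier at ωB97M-V/def2-TZVP//B3LYP-D3(BJ)/def2-SVP in the gas phase, in free energy (low modes after Grimme, 1 atm), above the complex of the two partners. Counted from the complex of the two partners the barrier in electronic energy at B3LYP-D3(BJ)/def2-SVP in the gas phase is 9.2 kcal/mol higher than counted from the separated molecules. The depth of the complex is no sharp number here: in a double-zeta basis close partners borrow each other's basis functions, and that lowers both the complex and the transition state by a few kcal/mol against the separated molecules.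

Last, where the step leads. The path ends with a -46.7 kcal/mol reaction energy at ωB97M-V/def2-TZVP//B3LYP-D3(BJ)/def2-SVP in the gas phase, in electronic energy, between the minima at the two ends of the path. The same path also has a -37.8 kcal/mol reaction energy at B3LYP-D3(BJ)/def2-SVP in the gas phase, in electronic energy, between the minima at the two ends of the path. The separated species show a -54.3 kcal/mol reaction energy at ωB97M-V/def2-TZVP//B3LYP-D3(BJ)/def2-SVP in the gas phase, in electronic energy, between the separate, relaxed molecules of the two sides. The blind forecast of -46.0 kcal/mol for the reaction energy in electronic energy between the separate, relaxed molecules of the two sides at ωB97M-V/def2-TZVP//B3LYP-D3(BJ)/def2-SVP in the gas phase proved 8.3 kcal/mol too high.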